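The bonds to be made and broken are named by their atom labels in `C[C:3](=[CH2:6])[CH-:9][N+:4]#[C:7]c1ncco1>>C[C:3]1=[CH:9][N:4]=[C:7](c2ncco2)[CH2:6]1`. As drawn, from left to right, this step is a 1,5-electrocyclisation of a C-vinyl nitrile ylide.

One molecule stands on each side. The reactant, `[CH2:6]=[C:3](C)[CH-:9][N+:4]#[C:7]c1ncco1`, is an open chain whose five reacting atoms run C6, C3, C9, N4, C7. It carries two formal charges on neighbouring atoms: negative at C9, which holds one hydrogen, and positive at N4. The ends of the chain are C6, a terminal methylene carbon, and C7, the carbon triply bonded to N4. An oxazole ring stands on C7, attached through the ring carbon that lies between its nitrogen and its oxygen. A methyl group stands on C3.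

The product, `C[C:3]1=[CH:9][N:4]=[C:7](c2ncco2)[CH2:6]1`, carries no formal charge and contains a five-membered ring made of those same five atoms, with N4 as its one nitrogen. One bond is new on the product side: C7-C6 forms, and this closes the ring. The drawing parts no pair of atoms that were bonded in the reactant; what goes is bond multiplicity. C3-C6 drops to a single bond. C9-C3 rises to a double bond. The triple bond between N4 and C7 of the reactant is drawn as a double bond in the product.

In this class one molecule becomes another; a single level serves throughout, B3LYP-D3(BJ)/def2-SVP in the gas phase, for geometries and harmonic frequencies too; each reaction energy is the difference between the reactant and the product, each at its lowest located minimum: what the product side has, less what the reactant side has. This step has an electronic reaction energy of -43.2 kcal/mol; with zero-point energy it stands at -41.5 kcal/mol: a correction of +1.7 kcal/mol. Zero-point energy is what vibrations hold even at absolute zero; the number of molecules stays the same, so no free motion is traded for vibration: the correction comes from vibrations that have grown stiffer or softer. Leaving the class aside and counting all 14,077 computed steps in which one molecule becomes another, none larger than 26 non-hydrogen atoms, the median of the corrections is 0.0 kcal/mol and four in five fall between -0.9 kcal/mol and +1.8 kcal/mol; for any such step of a class not counted here the electronic reaction energy stands as the estimate; margin 1.8 kcal/mol. In this class by itself 99 steps are counted: a median correction of +1.9 kcal/mol, with four in five from +1.6 kcal/mol to +2.1 kcal/mol; this step lies inside that range. With the class known, add 1.9 kcal/mol to a further step's electronic reaction energy to get the one with zero-point energy, with a margin of 0.3 kcal/mol, as far as that range reaches from the median; it is the correction's spread that the margin measures: how accurate the reaction energy is at this level is another matter. On this step the coarser rule adds nothing: -43.2 kcal/mol against -41.5 kcal/mol computed, 1.7 kcal/mol apart, inside the coarser rule's margin of 1.8 kcal/mol. The class's rule, worked likewise: -43.2 kcal/mol plus 1.9 kcal/mol gives -41.3 kcal/mol, 0.2 kcal/mol from the computed -41.5 kcal/mol, inside the class's margin of 0.3 kcal/mol; here the class's rule comes nearer. On the same geometries the more reliable ωB97M-V/def2-TZVP gives this step an electronic reaction energy of -50.6 kcal/mol.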